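`CN(C)C(=O)[C@:6]1(C)[CH2:8][O:5][C:2]1=O`

You have four bonds to watch here, C6-C2, C8-O5, C6-C8 and O5-C2, and this is the reaction they belong to: `CN(C)C(=O)[C@:6]1(C)[CH2:8][O:5][C:2]1=O>>CN(C)C(=O)[C:6](C)=[CH2:8].O=[C:2]=[O:5]`. What has to be made and what has to be broken? C6-C2 breaks and C8-O5 breaks. Nothing new is made between atoms that were apart, so what you gain comes from bonds already there: C6-C8 rises to a double bond, and O5-C2 rises to a double bond.

Now read the reactant, `CN(C)C(=O)[C@:6]1(C)[CH2:8][O:5][C:2]1=O`. It holds a ring of four atoms, and you can walk round it: C6 to C8, C8 to O5, O5 to C2, C2 to C6. What kind of ring is it? A lactone: C2 carries a carbonyl oxygen outside the ring and is joined to O5 inside it. C6 carries the methyl group and the dimethylamide group, and C8 is a methylene. Which fragments come away? Cut C6-C2 and C8-O5, and the ring opens into two fragments. One holds C2, O5 and the carbonyl oxygen: that is carbon dioxide, `O=C=O`. The other holds C6 and C8 with everything they carried: that is `[CH2:8]=[C:6](C)C(=O)N(C)C`, whose methylene end is C8. Look at C6 as you go. As drawn it has four different neighbours and is a stereocentre; in the product it is a doubly bonded carbon and the stereocentre is gone. The methyl group and the dimethylamide group stay on C6 from start to finish, and neither is touched by any bond on your list. Everything you have listed, both breaks and both double bonds, belongs to the same step. How high is the pass that this step has to cross?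

No structure was relaxed in a solvent: each number there rests on single points at the gas-phase geometries and is set against the gas phase; energies are electronic, at B3LYP-D3(BJ)/def2-SVP, the barrier counted from the minimum at the reactant end of the path; 0.5 kcal/mol or less counts as about the same. The calculation finds a barrier of 40.6 kcal/mol in the gas phase for this step. This one saddle point links `CN(C)C(=O)[C@:6]1(C)[CH2:8][O:5][C:2]1=O` to both products. With the conductor-like model, acetonitrile lowers the barrier by 0.5 kcal/mol; toluene lowers it by 0.2 kcal/mol: both count as about the same as in the gas phase. With SMD, acetonitrile lowers the barrier by 0.3 kcal/mol; toluene leaves it unchanged to the tenth of a kcal/mol: both count as about the same as in the gas phase. The conductor-like model and SMD lie within 0.5 kcal/mol of each other in the barrier, for each solvent. By charge is meant the IAO charge. The labelled atoms are C2, O5, C6 and C8, the atoms of the lactone ring as drawn: C6-C2 breaks, C8-O5 breaks, C6-C8 rises to a double bond, and O5-C2 rises to a double bond. The labelled atoms bear 0.24 e more charge, whatever its sign, at the transition state than at the reactant end of the path. Of every 100 steps computed alike whose labelled atoms bear over 0.10 e more charge, signs aside, at the transition state, acetonitrile in the conductor-like model lowers the barrier in 64, leaves it about the same in 20 and raises it in 16: this step is one of the 20 with about the same barrier; in SMD acetonitrile leaves this step's barrier about the same.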